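How high is the barrier of this step, when one saddle point seems to carry several different numbers?

Look at the drawing first: `CC(C)/[CH:6]=[S+:2]/[O-:9].O=C(C(F)(F)F)[CH:1]=[CH2:8]>>CC(C)[C@H:6]1[S:2][O:9][C@@H:1](C(=O)C(F)(F)F)[CH2:8]1`. On the left, C6 carries an isopropyl group and a double bond to S2, and S2 bears O9, with a formal positive charge on S2 and a formal negative charge on O9. In the partner, C1 carries the trifluoroacetyl group and a double bond to the methylene end C8. As drawn, from left to right, this step is a 1,3-dipolar cycloaddition of a sulfine (a thiocarbonyl oxide) to an alkene. As drawn, C6-C8 and O9-C1 form, and C6-S2 and C8-C1 each drop to a single bond. The product ring holds five atoms: C6, S2, O9, C1 and C8. The transition state is endo, with the carbonyl of the trifluoroacetyl group s-trans to the reacting C8-C1 double bond.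

Before any calculation, the forecaster reasoned that the trifluoroacetyl group pulled electron density strongly out of the alkene. It reasoned that the sulfine carbon was relatively electron rich. The forecaster expected a small orbital gap between the partners and therefore a barrier below that of an unactivated alkene. For the reaction energy, the forecaster argued that two new sigma bonds replacing two pi bonds should be strongly downhill. It expected the weak sulfur-oxygen single bond of the product to temper that. The lost stabilisation of the charge-separated sulfine and the conjugated enone should temper it as well.

Now for the numbers, all of which belong to one saddle point. Energies are given in electronic energy at ωB97M-V/def2-TZVP//B3LYP-D3(BJ)/def2-SVP in the gas phase, unless something else is named, and a barrier is counted from the separated molecules. Start from the bare electronic energy: the calculation gives a barrier in electronic energy above the separated molecules at ωB97M-V/def2-TZVP//B3LYP-D3(BJ)/def2-SVP in the gas phase that comes to 18.3 kcal/mol. The blind forecast of 17.0 kcal/mol for the barrier in electronic energy above the separated molecules at ωB97M-V/def2-TZVP//B3LYP-D3(BJ)/def2-SVP in the gas phase lies 1.3 kcal/mol under the calculated value and counts as a hit.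

Zero-point energy is the vibrational energy that a molecule retains even in its lowest vibrational state. With this term included, the step has a barrier in electronic energy with zero-point energy above the separated molecules at ωB97M-V/def2-TZVP//B3LYP-D3(BJ)/def2-SVP in the gas phase that comes to 19.8 kcal/mol. Enthalpy comes next, with a barrier in enthalpy above the separated molecules at ωB97M-V/def2-TZVP//B3LYP-D3(BJ)/def2-SVP in the gas phase that comes to 19.0 kcal/mol. Free energy brings a barrier in free energy (harmonic, 1 atm) above the separated molecules at ωB97M-V/def2-TZVP//B3LYP-D3(BJ)/def2-SVP in the gas phase that comes to 33.7 kcal/mol. The treatment of the low modes brings a barrier in free energy (low modes after Grimme, 1 atm) above the separated molecules at ωB97M-V/def2-TZVP//B3LYP-D3(BJ)/def2-SVP in the gas phase that comes to 34.3 kcal/mol. A change of standard state gives a barrier in free energy (harmonic, 1 M) above the separated molecules at ωB97M-V/def2-TZVP//B3LYP-D3(BJ)/def2-SVP in the gas phase that comes to 31.8 kcal/mol. With the low modes treated as well, the entry is a barrier in free energy (low modes after Grimme, 1 M) above the separated molecules at ωB97M-V/def2-TZVP//B3LYP-D3(BJ)/def2-SVP in the gas phase that comes to 32.4 kcal/mol.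

The same geometries can also be scored at other levels of theory. With the saddle point and the minima on both sides kept as optimised at B3LYP-D3(BJ)/def2-SVP, the barrier in electronic energy above the separated molecules in the gas phase comes to 5.3 kcal/mol at B3LYP-D3(BJ)/def2-SVP, 17.6 kcal/mol at M06-2X/def2-TZVP, 20.6 kcal/mol at ωB97X-D/def2-TZVP and 18.3 kcal/mol at ωB97M-V/def2-TZVP. Set against B3LYP-D3(BJ)/def2-SVP, M06-2X/def2-TZVP//B3LYP-D3(BJ)/def2-SVP raises the barrier, counted from the separated molecules, by 12.3 kcal/mol, both in electronic energy in the gas phase, and set against B3LYP-D3(BJ)/def2-SVP, ωB97X-D/def2-TZVP//B3LYP-D3(BJ)/def2-SVP raises the barrier, counted from the separated molecules, by 15.3 kcal/mol, both in electronic energy in the gas phase.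

Continuum solvent models come at the end of this survey. Going from the gas phase to a conductor-like polarizable continuum model of acetonitrile at B3LYP-D3(BJ)/def2-SVP, in electronic energy, moves the barrier, counted from the separated molecules, by 0.4 kcal/mol, which counts as about the same, and going from the gas phase to the SMD (solvation model based on density) continuum model of acetonitrile at B3LYP-D3(BJ)/def2-SVP, in electronic energy, moves the barrier, counted from the separated molecules, by 0.2 kcal/mol, which counts as about the same. Going from the gas phase to a conductor-like polarizable continuum model of toluene at B3LYP-D3(BJ)/def2-SVP, in electronic energy, moves the barrier, counted from the separated molecules, by 0.3 kcal/mol, which counts as about the same, and going from the gas phase to the SMD (solvation model based on density) continuum model of toluene at B3LYP-D3(BJ)/def2-SVP, in electronic energy, moves the barrier, counted from the separated molecules, by 0.4 kcal/mol, which counts as about the same.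

That leaves where the step leads. The step closes with a reaction energy in electronic energy between the minima at the two ends of the path at B3LYP-D3(BJ)/def2-SVP in the gas phase that comes to -31.5 kcal/mol. Its two minima also give a reaction energy in electronic energy between the minima at the two ends of the path at ωB97M-V/def2-TZVP//B3LYP-D3(BJ)/def2-SVP in the gas phase that comes to -26.0 kcal/mol. The separate molecules yield a reaction energy in electronic energy between the separate, relaxed molecules of the two sides at ωB97M-V/def2-TZVP//B3LYP-D3(BJ)/def2-SVP in the gas phase that comes to -32.4 kcal/mol. The blind forecast of -28.0 kcal/mol for the reaction energy in electronic energy between the separate, relaxed molecules of the two sides at ωB97M-V/def2-TZVP//B3LYP-D3(BJ)/def2-SVP in the gas phase lies 4.4 kcal/mol over the calculated value.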